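`Clc1ccc([C:5]([O:9][CH2:6][CH:3]=[CH2:4])=[CH2:1])cc1`

Bonds to make and break: C1-C4 forms and O9-C6 breaks, and those two are the whole list of bonds made or lost outright. The rest is a shift of double bonds. C5-O9 rises to a double bond, C6-C3 rises to a double bond, C1-C5 drops to a single bond and C3-C4 drops to a single bond. The whole change, with labels: `Clc1ccc([C:5]([O:9][CH2:6][CH:3]=[CH2:4])=[CH2:1])cc1>>Clc1ccc([C:5](=[O:9])[CH2:1][CH2:4][CH:3]=[CH2:6])cc1`.

Now the starting material, `C=CCOC(=C)c1ccc(Cl)cc1`, labelled `Clc1ccc([C:5]([O:9][CH2:6][CH:3]=[CH2:4])=[CH2:1])cc1`. It is an ether, with O9 between two carbon fragments. On one side, O9 is bonded to C5, which is doubly bonded to the methylene end C1 and also carries a para-chlorophenyl group. On the other side, O9 is bonded to the methylene carbon C6, and from there the chain runs on to C3, which bears one hydrogen, and ends at the terminal methylene C4.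

Walk along the atoms in order: C1, C5, O9, C6, C3, C4. The two ends of that line are the atoms that get joined, and the link that goes sits in the middle. At the transition state these reacting atoms form a ring of six atoms, in a boat shape. The para-chlorophenyl group on C5 is the one group other than hydrogen on any reacting atom. Its chlorine stands outside the ring of reacting atoms.

The product, `C=CCCC(=O)c1ccc(Cl)cc1`, labelled `Clc1ccc([C:5](=[O:9])[CH2:1][CH2:4][CH:3]=[CH2:6])cc1`, is a ketone with a terminal alkene at the far end of its chain. C5 is now the ketone carbon and O9 its oxygen. The para-chlorophenyl group stays on C5, with the chlorine still para. C1 and C4 are now neighbouring methylene groups, C3 still bears one hydrogen, and C6 is the new methylene end. Nothing enters or leaves: one molecule goes in, one isomer comes out, and every hydrogen stays on its carbon.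

This reaction's class has a card, which rests on 45 reactions of our own computing; each is, as drawn, a Claisen-type [3,3]-sigmatropic rearrangement of an allyl vinyl or allyl aryl ether, sulfide or amine, and has a path that joins its two ends; all of them are computed here along the path that passes through a boat-shaped saddle point, and start from an allyl vinyl ether with at most one group, at position 2. Energies are electronic energies at ωB97M-V/def2-TZVP//B3LYP-D3(BJ)/def2-SVP in the gas phase; a barrier counts from the minimum at the reactant end of the path. The card's median barrier is 33.2 kcal/mol, and eight of ten of its barriers lie between 26.7 kcal/mol and 35.8 kcal/mol. The card's test on itself: each member is left out in turn and given the median of the others; the mean absolute error is 2.0 kcal/mol, and 62% of the estimates lie within two kcal/mol. The card's estimate for this reaction, made without it, comes to 33.2 kcal/mol. Its calculated barrier is 33.0 kcal/mol. Among the card's barriers this one lies inside the span that holds eight of ten. The estimate missed by 0.2 kcal/mol, too high; that is smaller than the card's mean error of 2.0 kcal/mol. At the saddle point, C1-C4 measures 2.39 Å to 2.53 Å in eight of ten of the card's reactions, 2.40 Å by the card's estimate and 2.39 Å in the calculation; O9-C6 measures 1.92 Å to 1.97 Å in eight of ten of the card's reactions, 1.94 Å by the card's estimate and 1.93 Å in the calculation. By how far its bonds have changed, this is a central transition state.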